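On the board we have `O=[N+]([O-])c1cccc([CH2:9][C:3](=[O:7])[N-:8][Cl:5])c1>>O=[N+]([O-])c1cccc([CH2:9][N:8]=[C:3]=[O:7])c1.[Cl-:5]`. Let us start with what sits around the reacting atoms. C3 is a carbonyl carbon: it holds O7 by a double bond, and its two other neighbours are the methylene carbon C9 and the nitrogen N8. N8 carries the formal negative charge and also the chlorine Cl5, so the left side is an anion with a halogen on its nitrogen. C9 links C3 to a benzene ring, and that ring has a nitro group in the meta position relative to the methylene. On the right side the same ring and the same nitro group are still there, but C9 now stands on N8, and Cl5 has gone off as a free chloride ion. Reading across the arrow, we see C9-N8 form while C9-C3 and N8-Cl5 break. What remains on C3 is O7 and N8, and C3-N8 rises to a double bond.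

The step drawn here, read from left to right, is a Hofmann rearrangement of an N-haloamide anion to an isocyanate and a halide ion.

What would someone holding only this drawing think? The forecaster pictured one step in which the migrating carbon would push out chloride. It reasoned that the benzylic carbon should migrate reasonably well because the ring would spread the developing electron deficiency. The forecaster thought the meta nitro group would reduce that help slightly. It argued that the nitrogen lone pair of the anion would strongly assist the loss of chloride. The forecaster assumed that the medium would stabilise the departing ion well and that this help would stop short of dominating the barrier. For the products, the forecaster expected a downhill step because a weak nitrogen-chlorine bond would give way to a cumulated system with two strong double bonds and a well-solvated chloride.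

Now we need a convention on the board: energies are given in electronic energy at ωB97M-V/def2-TZVP//B3LYP-D3(BJ)/ma-def2-SVP (with p functions on hydrogen) in a conductor-like polarizable continuum model of water, unless something else is named, and a barrier is counted from the reactant at its lowest located minimum; the geometries were optimised in that medium too. How high is the saddle point, then? For the climb from the anion, the calculation finds a barrier in electronic energy above the reactant at its lowest located minimum at ωB97M-V/def2-TZVP//B3LYP-D3(BJ)/ma-def2-SVP (with p functions on hydrogen) in a conductor-like polarizable continuum model of water that comes to 22.4 kcal/mol. The blind forecast of 22.0 kcal/mol for the barrier in electronic energy above the reactant at its lowest located minimum at ωB97M-V/def2-TZVP//B3LYP-D3(BJ)/ma-def2-SVP (with p functions on hydrogen) in a conductor-like polarizable continuum model of water came out 0.4 kcal/mol too low, which counts as a hit.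

That is one number for this saddle point, and we can walk through the others. Zero-point energy is the vibrational energy that every molecule keeps even at the lowest possible temperature. With that term on the board we write a barrier in electronic energy with zero-point energy above the reactant at its lowest located minimum at ωB97M-V/def2-TZVP//B3LYP-D3(BJ)/ma-def2-SVP (with p functions on hydrogen) in a conductor-like polarizable continuum model of water that comes to 20.6 kcal/mol. Enthalpy is the next kind, and here we have a barrier in enthalpy above the reactant at its lowest located minimum at ωB97M-V/def2-TZVP//B3LYP-D3(BJ)/ma-def2-SVP (with p functions on hydrogen) in a conductor-like polarizable continuum model of water that comes to 20.9 kcal/mol. Moving on to free energy, we reach a barrier in free energy (harmonic, 1 atm) above the reactant at its lowest located minimum at ωB97M-V/def2-TZVP//B3LYP-D3(BJ)/ma-def2-SVP (with p functions on hydrogen) in a conductor-like polarizable continuum model of water that comes to 20.3 kcal/mol. The treatment of the low modes comes next, with a barrier in free energy (low modes after Grimme, 1 atm) above the reactant at its lowest located minimum at ωB97M-V/def2-TZVP//B3LYP-D3(BJ)/ma-def2-SVP (with p functions on hydrogen) in a conductor-like polarizable continuum model of water that comes to 20.2 kcal/mol. Turning to the standard state, we write a barrier in free energy (harmonic, 1 M) above the reactant at its lowest located minimum at ωB97M-V/def2-TZVP//B3LYP-D3(BJ)/ma-def2-SVP (with p functions on hydrogen) in a conductor-like polarizable continuum model of water that comes to 20.3 kcal/mol. Both choices at once leave us with a barrier in free energy (low modes after Grimme, 1 M) above the reactant at its lowest located minimum at ωB97M-V/def2-TZVP//B3LYP-D3(BJ)/ma-def2-SVP (with p functions on hydrogen) in a conductor-like polarizable continuum model of water that comes to 20.2 kcal/mol.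

Where does the count start? The minimum at the reactant end of the path is a starting point of its own, and from it the calculation has a barrier in electronic energy above the minimum at the reactant end of the path at ωB97M-V/def2-TZVP//B3LYP-D3(BJ)/ma-def2-SVP (with p functions on hydrogen) in a conductor-like polarizable continuum model of water that comes to 22.4 kcal/mol.

Now we follow the step to its products, the isocyanate and the chloride ion. The calculation has a reaction energy in electronic energy between the minima at the two ends of the path at ωB97M-V/def2-TZVP//B3LYP-D3(BJ)/ma-def2-SVP (with p functions on hydrogen) in a conductor-like polarizable continuum model of water that comes to -35.0 kcal/mol. We also note a reaction energy in electronic energy between the minima at the two ends of the path at B3LYP-D3(BJ)/ma-def2-SVP (with p functions on hydrogen) in a conductor-like polarizable continuum model of water that comes to -42.0 kcal/mol. We then write a reaction energy in electronic energy between the separate, relaxed molecules of the two sides at ωB97M-V/def2-TZVP//B3LYP-D3(BJ)/ma-def2-SVP (with p functions on hydrogen) in a conductor-like polarizable continuum model of water that comes to -31.7 kcal/mol. The blind forecast of -32.0 kcal/mol for the reaction energy in electronic energy between the separate, relaxed molecules of the two sides at ωB97M-V/def2-TZVP//B3LYP-D3(BJ)/ma-def2-SVP (with p functions on hydrogen) in a conductor-like polarizable continuum model of water came out 0.3 kcal/mol too low, which counts as a hit.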